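`Fc1ccc([C@@H:5]2[CH2:1][CH:2]=[N:7]2)cc1>>Fc1ccc(/[CH:5]=[N:7]/[CH:2]=[CH2:1])cc1`

`CC(=O)O[C@H:5]1[CH2:1][CH:2]=[N:7]1>>CC(=O)O/[CH:5]=[N:7]/[CH:2]=[CH2:1]`

Taken from left to right as drawn, the one reaction is a four-electron ring opening of a 1-azetine and so is the other.

Both the 4-fluorophenyl member and the acetoxy member start from a four-membered ring of three carbons and one nitrogen, and both end as an open chain. On the left-hand side the ring runs C1, C2, N7, C5 and back to C1: C1 is a methylene carbon, C2 carries one hydrogen and a double bond to N7, and C5 carries one hydrogen and the group. On the right-hand side the same four atoms stand in a row, with C1 as a methylene end on C2, then N7, then C5 at the other end of the chain. C1-C5 breaks, and that opens the ring. C1-C2 rises to a double bond and N7-C5 rises to a double bond, while C2-N7 drops to a single bond. The one group changed is the one on C5. In the 4-fluorophenyl member it is a 4-fluorophenyl ring, bonded to C5 through a ring carbon. In the acetoxy member it is an acetoxy group, bonded to C5 through oxygen. On both sides of each reaction the group stands directly on C5, an atom whose bonds change: a ring atom on the left-hand side, the end of the chain on the right-hand side.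

What is compared throughout is the reaction energy at B3LYP-D3(BJ)/def2-SVP in the gas phase; lower means further towards the negative; at 1.0 kcal/mol or less apart, two reaction energies are too close to call; a reaction energy is, for both members, the difference between the reactant and the product, each at its lowest located minimum, left-hand side subtracted from right-hand side; neither kind of energy has structures of its own: structures and harmonic frequencies are those of B3LYP-D3(BJ)/def2-SVP; zero-point correction means adding, for each molecule, the energy that its harmonic vibrations keep at absolute zero. In electronic energy the 4-fluorophenyl member shows a reaction energy of -16.2 kcal/mol, the acetoxy member one of -13.9 kcal/mol; the two differ by 2.3 kcal/mol, with the 4-fluorophenyl member the lower. The reaction energies in the zero-point-corrected energy are -17.0 kcal/mol (the 4-fluorophenyl member) and -14.9 kcal/mol (the acetoxy member), so that the 4-fluorophenyl member lies 2.1 kcal/mol lower. The difference, the acetoxy member's reaction energy less the 4-fluorophenyl member's, is itself a reaction energy: that of a formal exchange, the acetoxy member's reaction run forwards and the 4-fluorophenyl member's run backwards. The 4-fluorophenyl member's reaction energy shifts by -0.8 kcal/mol between electronic energy and the zero-point-corrected energy; the acetoxy member's shifts by -1.0 kcal/mol; the difference between the two changes by 0.2 kcal/mol, from +2.3 kcal/mol to +2.1 kcal/mol. For this class the count runs over 313 pairs, which draw on 264 reactions: a reaction energy shifts by 0.9 kcal/mol in the median, a difference by 0.2 kcal/mol (sizes only); eight in ten differences change by 0.3 kcal/mol at most; a lower member is named in electronic energy in 232 pairs; in the zero-point-corrected energy that member stays lower in 228, gives way in none, and the call is too close in 4; that count includes this pair. If the pair is a new one of this class, the difference in electronic energy is kept as the estimate in the zero-point-corrected energy, with 0.3 kcal/mol either way covering eight cases out of ten; of the 232 ranked pairs the ranking survives in 228; single reaction energies are shifted at least twice as much, 0.9 kcal/mol against 0.2 kcal/mol in the median; whether the harmonic treatment is right in itself, these counts do not say. This pair's own difference changes by 0.2 kcal/mol between the two settings, within the rule's 0.3 kcal/mol; the 4-fluorophenyl member stays the lower member, in electronic energy and in the zero-point-corrected energy.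

How often such an estimate holds was counted on some computed cases of the class; for further cases it may hold less often.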